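What does this step do to its two molecules, bond by bond, and what barrier does the calculation give for it? As drawn in `O=[C:9]=[CH:2]F.COC(=O)OC[CH:8]=[O:7]>>COC(=O)OC[C@H:8]1[C@H:2](F)[C:9](=O)[O:7]1`, fluorine and one hydrogen sit on C2, one hydrogen sits on C8, and the methylene group next to C8 carries a methyl carbonate through an oxygen. The step drawn here, read from left to right, is a [2+2] cycloaddition of a ketene with a carbonyl compound to a beta-lactone.

The ketene, `O=[C:9]=[CH:2]F`, is fluoroketene: C9 is its central carbon, joined by a double bond to C2 on one side and by a double bond to an unlabelled oxygen on the other. C9 carries no hydrogen and no other group. The aldehyde, `COC(=O)OC[CH:8]=[O:7]`, has C8 as its carbonyl carbon and O7 as its carbonyl oxygen. The chain on C8 runs through the methylene group and an oxygen to the carbonate carbon, which holds a double-bonded oxygen and a methoxy group. None of the bonds in that carbonate stands among those that change.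

Two bonds form. C2-C8 joins the fluorine-bearing carbon of the ketene to the aldehyde carbon, and C9-O7 joins the central carbon of the ketene to the aldehyde oxygen. C2-C9 drops to a single bond, and C8-O7 drops to a single bond. The unlabelled oxygen on C9 keeps its double bond.

The product, `COC(=O)OC[C@@H:8]1[O:7][C:9](=O)[C@H:2]1F`, holds a new four-membered ring of three carbons and one oxygen. C2 now bears fluorine and hydrogen within that ring, C8 bears hydrogen and the carbonate-carrying methylene group, and C9 is the ring carbonyl carbon; C2 and C8 are each drawn as stereocentres.

Both barriers are electronic energies in the gas phase, counted from the separated molecules, on geometries from B3LYP-D3(BJ)/def2-SVP. From B3LYP-D3(BJ)/def2-SVP to B3LYP-D3(BJ)/def2-TZVP this step's barrier goes from 7.6 kcal/mol to 10.0 kcal/mol: by +2.4 kcal/mol. Its class, 357 steps computed alike, has a median of +3.0 kcal/mol for that change, with eight of ten from +2.2 kcal/mol to +4.1 kcal/mol: this step lies inside that span. Add the class's median to a barrier at B3LYP-D3(BJ)/def2-SVP: in eight of ten or more of these steps the sum lay within 1.1 kcal/mol of the barrier at B3LYP-D3(BJ)/def2-TZVP; on a next step of the class allow for as much. This step's own sum, 10.6 kcal/mol, misses its barrier at B3LYP-D3(BJ)/def2-TZVP by 0.6 kcal/mol: within the allowance.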